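`N#C[C:7]#[N+:3][O-:4].O=C[C:5](Br)=[CH2:8]`

Two bonds have to be made, C7-C5 and O4-C8, and two drawn multiple bonds have to give way, C7-N3 and C5-C8, in this step: `N#C[C:7]#[N+:3][O-:4].O=C[C:5](Br)=[CH2:8]>>N#C[C:7]1=[N:3][O:4][CH2:8][C@@:5]1(Br)C=O`. The step drawn here, read from left to right, is a 1,3-dipolar cycloaddition of a nitrile oxide to an alkene. The nitrile oxide is `N#C[C:7]#[N+:3][O-:4]`. Reading along it, a cyano group stands on C7, a triple bond joins C7 to N3, and O4 is attached to N3; N3 carries the formal positive charge and O4 the formal negative one. The cyano group has its own carbon-nitrogen triple bond, and that bond stays as it is on both sides of the arrow. The alkene is `[CH2:8]=[C:5](Br)C=O`. Its double bond runs between C5 and C8. C8 is a bare methylene end with two hydrogens, while C5 bears a bromine atom and a formyl group and carries no hydrogen at all. The carbon and oxygen of the formyl group stay outside the bonds that change. The drawing pairs the ends in one way: the carbon end of the nitrile oxide, C7, goes to the substituted alkene carbon, C5, and the oxygen end, O4, goes to the methylene end, C8. C7-N3 drops from a triple to a double bond, and C5-C8 drops to a single bond. The product is `N#C[C:7]1=[N:3][O:4][CH2:8][C@@:5]1(Br)C=O`. New in it is a five-membered ring of C7, N3, O4, C8 and C5, with no formal charge left on N3 or O4. C7 bears the cyano group and its double bond to N3, O4 is bonded to the methylene carbon C8, and C5 is a ring carbon with bromine and the formyl group on it, drawn as a single stereocentre. Barriers from the separated molecules, in electronic energy, in the gas phase, on geometries optimised at B3LYP-D3(BJ)/def2-SVP. This step's barrier reads 18.9 kcal/mol at M06-2X/def2-TZVP and 15.2 kcal/mol at ωB97M-V/def2-TZVP, a move by -3.7 kcal/mol. Of its class 1,453 steps are computed alike: for them that move has a median of -3.1 kcal/mol, and eight of ten lie between -3.7 kcal/mol and -2.2 kcal/mol: this step lies at the lower edge of that span. The barrier at M06-2X/def2-TZVP with the class's median added came within 0.9 kcal/mol of the barrier at ωB97M-V/def2-TZVP in eight of ten or more of these steps: allow for as much on a next step of the class. Held against this step: the sum, 15.8 kcal/mol, lies 0.6 kcal/mol from the barrier at ωB97M-V/def2-TZVP, 15.2 kcal/mol: inside the allowance.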